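How far along its path does the saddle point of this step lie, and how does it stand among the other steps of its class?

Let us begin at the reactant end of the path, before any bond has started to change, with the reaction as drawn: `CC(C)(C)C(=O)[C@@H]1C[C@@H:7]2[CH:1]=[CH:9][C@H:2]1[N:4]=[N:3]2>>CC(C)(C)C(=O)[C@@H]1C[CH:7]=[CH:1][CH:9]=[CH:2]1.[N:3]#[N:4]`.

As drawn, from left to right, this step is a retro-Diels-Alder loss of dinitrogen from the bicyclic adduct of an azine and an alkene.

Now read the reactant atom by atom. Its skeleton has two bridgehead carbons, C7 and C2, and each of them bears one hydrogen. Three bridges of two atoms each join these carbons. In the nitrogen bridge, N3 sits on C7, N4 sits on C2, and N3 and N4 share a double bond. In the unsaturated carbon bridge, C1 sits on C7, C9 sits on C2, and C1 and C9 share a double bond; each of these two carbons bears one hydrogen. The third bridge is saturated: a methylene carbon sits on C7, and a ring carbon with one hydrogen sits on C2. That ring carbon carries the only substituent in the molecule, a ketone group whose carbonyl carbon is also bonded to a tert-butyl group.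

What stands at the reacting atoms, then? The ketone group stands on none of them. It sits on the carbon next to C2, while the neighbour of C7 in the saturated bridge is the methylene carbon.

Now the change itself. Two bonds break, C7-N3 and N4-C2, and these are the two links between the nitrogen bridge and the carbon skeleton. With both of them gone, N3 and N4 leave as dinitrogen, and N3-N4 rises to a triple bond. In the carbon skeleton, C7-C1 rises to a double bond and C2-C9 rises to a double bond, while C9-C1 drops to a single bond. What remains is a six-membered carbon ring with two double bonds, joined to each other through C9-C1. The methylene carbon and the ketone-bearing carbon complete that ring, and as drawn their bonds stay as they were. One molecule goes in, and two come out.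

How far have C7-N3 and N4-C2 come at the saddle point, on the way from one end of the path to the other?

At B3LYP-D3(BJ)/def2-SVP in the gas phase: electronic energies, counted from the minimum at the reactant end of the path; a bond's progress is the share made of its change in Wiberg bond order between the path's two ends. This step's barrier is 6.5 kcal/mol and its reaction energy -35.3 kcal/mol. The saddle point has C7-N3 at 1.80 Å (bond order 0.61) and N4-C2 at 1.84 Å (bond order 0.58). The 376 steps of its class, computed alike, have a median of 39% for how far the two breaking bonds have come at the saddle point, and eight of ten lie between 36% and 42%; here it is 36% on the mean: this step lies at the lower edge of that span, within a point of its end. Halved at the median of their reaction energies, -35.3 kcal/mol, these steps show a median of 38% at the saddle points of the more downhill half and of 39% in the other half: within a point of each other: in this class the two halves do not part; this step is of the more downhill half. Its class beside two others computed alike, in the order of their median reaction energies; each gives that median and the median of how far the bonds have come at the saddle points: this step's class, 376 steps: -35.3 kcal/mol, 39%; a 1,3-dipolar cycloaddition of a nitrone to a thiocarbonyl group, 32 steps: -15.2 kcal/mol, 34%; a [3,3]-sigmatropic shift of an allylic azide (Winstein rearrangement), 72 steps: +3.5 kcal/mol, 52%. A next step of this step's class has 3 points to allow for around the class's median: eight of ten or more of its steps keep within that.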